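Note to self on this one step: `COc1c(ccc([C@H]2C([C:4]([O-:2])=O)=C(CO2)C=C)c1)OC.[CH2:5](C=C)[Br:8]>>COc1ccc(cc1OC)[C@H]1C(=C(C=C)CO1)[C:4]([O:2][CH2:5]C=C)=O.[Br-:8]`. On seeing these structures the forecaster pictured O2 attacking C5 from behind in a single step, with bromide leaving from the opposite side. As drawn, the step is an SN2 attack on an alkyl halide by a carboxylate. As drawn, O2-C5 forms and C5-Br8 breaks. The ring of the substrate has five atoms, one of them oxygen, and it bears a vinyl group, a dimethoxyphenyl group and the carboxylate.

Now the forecaster's reasoning on the height. It reasoned that charge concentrated on the carboxylate would spread over O2, C5 and Br8 in the transition structure, and that this would cost some electrostatic stabilisation. That cost should keep the barrier from being negligible. The forecaster judged the carboxylate only a moderate nucleophile because its charge would be shared between two oxygens. Conjugation with the ring alkene should reduce its reactivity slightly further. The neighbouring vinyl group should help through overlap of its π system with the reacting carbon. The forecaster thought C5 unhindered. The barrier should therefore fall somewhat below that of a simple primary alkyl bromide.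

For the geometry, the forecaster expected the new ester carbon-oxygen bond and the large bromide ion to make the step clearly exothermic. That should place the transition state somewhat early but fairly central. C5-Br8 should be stretched beyond its normal length, and O2-C5 should be long compared with the finished ester.

Now the numbers. The origin of both geometries and energies is OrbMol v2 (a neural network potential). Gas-phase electronic energy is meant, measured from the complex of the two partners, unless noted.

The step comes with a barrier of 14.6 kcal/mol. The blind forecast of 12.0 kcal/mol for the barrier came out 2.6 kcal/mol too low. The path started from a single starting conformer.

Next, the bonds themselves. GFN2-xTB supplied both the charges and the Wiberg bond orders. The computed saddle point carries a bond order of 0.28 for O2-C5 in the transition state, a bond order of 0.48 for C5-Br8 and a bond order of 1.39 for C4-O2.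

The distances come last, the breaking bond and then the forming one. The computation returns a C5-Br8 separation of 1.98 Å at the reactant end and C5-Br8 measuring 2.49 Å at the transition state. The guess of 2.35 Å for C5-Br8 turned out 0.14 Å too short. On the oxygen side, the optimised structures have an O2-C5 length of 2.08 Å at the transition state and O2-C5 measuring 1.43 Å at the path's product end. The blind guess of 2.05 Å for O2-C5 in the transition structure proved 0.03 Å too short. The potential was fitted to ωB97M-V/def2-TZVPD.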